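`FC(F)(F)[C:5]#[N+:4][S-:9].CC(=O)[C:2]#[CH:1]`

Read as drawn, the case carries one group on a reacting atom of each molecule: a trifluoromethyl group on C5 of `FC(F)(F)[C:5]#[N+:4][S-:9]` and an acetyl group on C2 of `[CH:1]#[C:2]C(C)=O`. In the sulfur-bearing molecule, C5 is joined by a triple bond to N4, and N4 is bonded to S9, the terminal atom of the chain. The formal charges are drawn on the two atoms at that end: positive on N4, negative on S9. The other molecule has a carbon-carbon triple bond between C1 and C2. C1 is a terminal carbon and bears one hydrogen. C2 is bonded directly to the carbonyl carbon of the acetyl group, and that carbonyl carbon carries the methyl group. The labelled reaction is `FC(F)(F)[C:5]#[N+:4][S-:9].CC(=O)[C:2]#[CH:1]>>CC(=O)[c:2]1[s:9][n:4][c:5](C(F)(F)F)[cH:1]1`. Two new bonds join the molecules: C5-C1 forms between the trifluoromethyl-bearing carbon and the hydrogen-bearing carbon, and S9-C2 forms between the sulfur and the acetyl-bearing carbon. The triple bonds C5-N4 and C1-C2 both end up as bonds of the new ring. The product is `CC(=O)[c:2]1[cH:1][c:5](C(F)(F)F)[n:4][s:9]1`, and neither formal charge appears in it as drawn. It contains a five-membered ring of three carbons, one nitrogen and one sulfur. Around that ring the atoms run S9, N4, C5, C1, C2 and back to S9. S9, N4 and C5 come from the one molecule, C1 and C2 from the other. The trifluoromethyl group stays on C5, now the ring carbon next to N4. The acetyl group stays on C2, now the ring carbon next to S9. C1, with its hydrogen, lies between C5 and C2. A card of this reaction's class is counted over 41 reactions that we have computed ourselves, each with a path that joins its two ends; each is, as drawn, a 1,3-dipolar cycloaddition of a nitrile sulfide to an alkyne; all of them are computed here along the path that bonds the substituted carbon of the alkyne to the sulfur end of the dipole, and pair a nitrile sulfide with a terminal alkyne. A barrier counts from the separated molecules; all energies are electronic, at ωB97M-V/def2-TZVP//B3LYP-D3(BJ)/def2-SVP in the gas phase. Eight of ten barriers of the card lie between 5.6 kcal/mol and 11.5 kcal/mol; the median is 8.4 kcal/mol. How far such an estimate carries, the members show: left out in turn and given the median of the others, they are missed by 1.9 kcal/mol on the mean; for 44% of them the estimate lies within two kcal/mol. This reaction's own estimate, made without it, is 8.5 kcal/mol. Its calculated barrier is 4.5 kcal/mol. This barrier lies under the lower end of the span in which eight of ten of the card's barriers lie. At 4.0 kcal/mol too high, the estimate's miss is larger than the card's mean error of 1.9 kcal/mol. At the saddle point, C5-C1: between 2.16 Å and 2.36 Å in eight of ten of the card's reactions, 2.24 Å by the card's estimate, 2.47 Å in the calculation; S9-C2: between 2.71 Å and 3.32 Å in eight of ten of the card's reactions, 2.85 Å by the card's estimate, 2.73 Å in the calculation. Judged by how far the bond changes have come, the transition state is early.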